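Let us put the two partners on the board and read what sits on the reacting atoms. The first is `C[CH-:4][NH+:7]=[CH2:6]`. Its three reacting atoms run in a row: C4, then N7, then C6. C4 is drawn with a negative charge and bears a methyl group and one hydrogen. N7 is drawn with a positive charge and bears one hydrogen. C6 is a plain methylene end, drawn with a double bond to N7.

The second partner is `C=[C-:1][CH:5]=[NH2+]`. Here C1 is drawn with the negative charge, and it carries an unlabelled methylene group through a double bond. Its neighbour C5 has one hydrogen and is drawn with a double bond to a positively charged nitrogen that holds two hydrogens. That nitrogen and that outer methylene group both stay outside the ring we are about to close.

The product is `C=[C:1]1[CH:5](N)[CH2:6][NH:7][CH:4]1C`. We count the ring: C1, C5, C6, N7, C4, five atoms, and all formal charges are gone. The outer methylene group is still doubly bonded to C1, the nitrogen on C5 is now an amino group, and the methyl group still sits on C4.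

So what must happen? C4-C1 forms, and C5-C6 forms. In the drawing, C6-N7 drops to a single bond, and so does the bond from C5 to the nitrogen outside the ring. The reacting atoms themselves make up a ring of five at the saddle point.

Now our questions. Where on the path does the transition state lie? How high does the energy stand there? Do the two new carbon-carbon bonds change one after the other, or as a pair? And is there any pause along the way?

We need two conventions, then we walk. For the bonds, by bond order is meant the Wiberg bond order in the IAO basis, by charge the IAO charge. For the energies, barriers are counted from the complex of the two partners; unless something else is named they are given in electronic energy, in the gas phase, at B3LYP-D3(BJ)/def2-SVP.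

We walk from the reactant end and stop near the top, with our eyes on the two gaps that have to close. The calculation gives us this stop: 26% into the stretch of the path in which the bonds change, the electronic energy at B3LYP-D3(BJ)/def2-SVP in the gas phase stands at 7.4 kcal/mol above the complex of the two partners; C4-C1 is 2.43 Å long (bond order 0.19), C5-C6 is 2.69 Å long (0.17).

Where is the saddle point itself? According to the calculation, the transition state lies at 29% of the stretch of the path in which the bonds change, and judged by how far the bond changes have come, the transition state is early.

How do the two new bonds compare at that place? The calculation finds that C4-C1 and C5-C6 are about equally far along at the transition state.

How high is the top? For the climb the calculation gives a barrier of 7.5 kcal/mol in electronic energy above the complex of the two partners at B3LYP-D3(BJ)/def2-SVP in the gas phase. On the same geometries it also gives a barrier of 7.2 kcal/mol in electronic energy above the complex of the two partners at ωB97M-V/def2-TZVP//B3LYP-D3(BJ)/def2-SVP in the gas phase.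

Beyond the top we ask where each new bond reaches its midpoint. In the calculation, C4-C1 is half changed at 46% of the stretch of the path in which the bonds change, and C5-C6 is half changed at 52% of that stretch.

Is there a pause, a second hump? The calculation says that the path has a single stage.

What remains is the product end, where we look again at the same two distances and at the energy. There the calculation shows that 100% into the stretch of the path in which the bonds change, the electronic energy at B3LYP-D3(BJ)/def2-SVP in the gas phase stands at -56.0 kcal/mol above the complex of the two partners; C4-C1 is 1.58 Å long (bond order 0.95), C5-C6 is 1.75 Å long (0.89).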